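The question is what number stands for the barrier of this step, and how far that number depends on the level at which the energy is taken.

In `COc1cccc([C:9](=[S:1])[O:4][c:5]2ccccc2)c1>>COc1cccc([C:9]([S:1][c:5]2ccccc2)=[O:4])c1`, the bond C5-S1 has to be made and the bond C5-O4 has to be broken. C5 belongs to the unsubstituted phenyl ring, and that ring is intact at both ends of the step. C9 carries the ring with the methoxy group, and this part of the molecule is drawn alike on both sides. S1 and O4 are bonded to C9 at both ends, so the phenyl ring travels between two atoms attached to the same carbon. In the drawing, O4-C9 rises to a double bond and C9-S1 drops to a single bond.

The step drawn here, read from left to right, is a 1,3 shift of an aryl group from oxygen to sulfur in O-aryl thiono compounds.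

Three things are open. How high is the saddle point that joins the two minima? What happens to that height when the geometries stay and the level changes? And where does the step lead?

Here energies are given in electronic energy at ωB97M-V/def2-TZVP//B3LYP-D3(BJ)/def2-SVP in the gas phase and a barrier is counted from the reactant at its lowest located minimum, unless something else is named. On that footing, the calculation arrives at a 43.4 kcal/mol barrier in electronic energy above the reactant at its lowest located minimum at ωB97M-V/def2-TZVP//B3LYP-D3(BJ)/def2-SVP in the gas phase.

Now the structures are held as they are, and only the method that prices them is exchanged. On the geometries optimised at B3LYP-D3(BJ)/def2-SVP, the saddle point's and those of the minima on both sides, the barrier in electronic energy above the reactant at its lowest located minimum in the gas phase comes to 42.0 kcal/mol at B3LYP-D3(BJ)/def2-SVP, 41.2 kcal/mol at B3LYP-D3(BJ)/6-31G(d), 45.6 kcal/mol at M06-2X/6-311+G(d,p) and 43.4 kcal/mol at ωB97M-V/def2-TZVP.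

Each of these values can also be set against the level that produced the geometries. In the first comparison, in electronic energy in the gas phase, the change from B3LYP-D3(BJ)/def2-SVP to B3LYP-D3(BJ)/6-31G(d)//B3LYP-D3(BJ)/def2-SVP moves the barrier, counted from the reactant at its lowest located minimum, by 0.8 kcal/mol: the two values count as about the same. In the second, in electronic energy in the gas phase, the change from B3LYP-D3(BJ)/def2-SVP to M06-2X/6-311+G(d,p)//B3LYP-D3(BJ)/def2-SVP raises the barrier, counted from the reactant at its lowest located minimum, by 3.6 kcal/mol.

That leaves the far end of the path, where the phenyl ring is bonded to S1 and the carbon C9 carries the double bond to O4.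

The path shows a reaction energy of -8.9 kcal/mol in electronic energy between the minima at the two ends of the path at B3LYP-D3(BJ)/def2-SVP in the gas phase. The step ends with a reaction energy of -10.6 kcal/mol in electronic energy between the minima at the two ends of the path at ωB97M-V/def2-TZVP//B3LYP-D3(BJ)/def2-SVP in the gas phase.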